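Begin with the drawing: `C(C)(CC(=O)NC[C@H]1O[C@H]2COc3c([c:2]c(N(C[CH:9]=[CH2:6])C(=O)c4ccc(C(F)(F)F)cc4)cc3)C(=O)N(C)[C@H]2CC1)(C)C>>FC(F)(F)c1ccc(C(=O)N2c3ccc4OC[C@H]5[C@H](CC[C@@H](CNC(CC(C)(C)C)=O)O5)N(C)C(=O)c4[c:2]3[C@H:9](C2)[CH2:6])cc1`. C2 is the radical carbon of a benzene ring. One ring neighbour carries the lactam carbonyl, and the other carries the amide nitrogen. That nitrogen bears a trifluoromethyl-substituted benzoyl group and an allyl chain, whose inner alkene carbon is C9 and whose terminal methylene is C6. The drawing shows a five-membered ring closure by an aryl radical on an allyl group. C9-C2 forms, and C6-C9 drops to a single bond.

The forecaster reasoned that an aryl radical with its unpaired electron in an in-plane orbital would be highly reactive. It expected a strongly exergonic step, since a carbon-carbon sigma bond would be gained for an alkene pi bond and a more stable alkyl radical would replace the aryl radical. The forecaster concluded that the transition state should be early, with a long forming bond. It also thought the short tether would compress that bond slightly. The forecaster expected the barrier to be mainly the electronic cost, with a small entropy penalty from freezing the allyl rotors.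

Now the geometry. The alkene shows C6-C9 measuring 1.32 Å at the path's reactant end. The two bonds in question then show C9-C2 of length 2.39 Å at the saddle point, alongside a C6-C9 distance of 1.34 Å in the transition state. On the forming bond, the forecast of 2.25 Å for C9-C2 proved 0.14 Å too short. The closed ring then shows C9-C2 of length 1.52 Å at the product end of the path, with a C6-C9 length of 1.49 Å at the path's product end.

How high is the climb? The energies use the setting: gas-phase free energy (298 K, 1 atm, low modes treated after Grimme), with barriers measured from the minimum on the reactant side. The neural network potential OrbMol v2 supplied the energies and coordinates. Ring closure costs a 3.5 kcal/mol barrier. The blind forecast of 7.0 kcal/mol for the barrier was 3.5 kcal/mol too high. Where does the step finish? The calculation finds a reaction energy of -34.5 kcal/mol, between the two end minima. The path was followed from a single starting conformer. The potential approximates ωB97M-V/def2-TZVPD.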